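`C[NH:9][C@@:3](N)(O)C[CH:6]=[CH2:7]`

I start with the ring in which the bonds change. At the saddle point the reacting atoms C3, N9, C7 and C6 form a ring of four. That is my frame.

The reactant is `C[NH:9][C@@:3](N)(O)C[CH:6]=[CH2:7]`. C3 carries an amino group, a hydroxyl group and the methylamino nitrogen N9. A methylene links C3 to C6, and C6 is drawn with a double bond to the terminal carbon C7.

The product is `C[NH:9][CH2:7][C@@H:6]1C[C@:3]1(N)O`. I read off what has to happen. C3-N9 breaks. N9-C7 forms, so the methylamino group ends up on the terminal carbon. C3-C6 forms. C3, the linking methylene and C6 are then joined in a three-membered carbon ring, as drawn. C6-C7 drops to a single bond.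

That settles the step. Two bonds form, one breaks, and the nitrogen shifts from one carbon to another.

Now the energies. I fix my convention: unless something else is named, an energy here is an electronic energy at B3LYP-D3(BJ)/def2-SVP in the gas phase, and a barrier is counted from the minimum at the reactant end of the path. The geometries were optimised at B3LYP-D3(BJ)/def2-SVP; the other levels are single points on those structures.

How high is the barrier at the geometry's own level? What does each other level give for it? And where does the product lie relative to the reactant?

I take the barrier across all three levels: keeping the structures of the saddle point and of the minima on both sides as B3LYP-D3(BJ)/def2-SVP gave them, the barrier in electronic energy above the minimum at the reactant end of the path in the gas phase is 63.1 kcal/mol at B3LYP-D3(BJ)/def2-SVP, 64.4 kcal/mol at B3LYP/def2-SVP and 68.0 kcal/mol at M06-2X/def2-TZVP.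

I take the dispersion term on its own next: at B3LYP-D3(BJ)/def2-SVP, in electronic energy, the D3(BJ) dispersion term lowers the barrier, counted from the minimum at the reactant end of the path, by 1.3 kcal/mol.

Then the third level against the geometry's own: in electronic energy in the gas phase, the change from B3LYP-D3(BJ)/def2-SVP to M06-2X/def2-TZVP//B3LYP-D3(BJ)/def2-SVP raises the barrier, counted from the minimum at the reactant end of the path, by 4.9 kcal/mol.

Now the two ends of the path. For the geometry's own level I note a 9.2 kcal/mol reaction energy in electronic energy between the minima at the two ends of the path at B3LYP-D3(BJ)/def2-SVP in the gas phase. With the dispersion term left out, the calculation gives an 8.6 kcal/mol reaction energy in electronic energy between the minima at the two ends of the path at B3LYP/def2-SVP//B3LYP-D3(BJ)/def2-SVP in the gas phase. The third level comes out with an 8.8 kcal/mol reaction energy in electronic energy between the minima at the two ends of the path at M06-2X/def2-TZVP//B3LYP-D3(BJ)/def2-SVP in the gas phase.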